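Notes on this step, as drawn: `C(C)c1nn(c2c1[c:3]([nH:5]c(-c1ccc(c(OC)c1)OC)n2)=[O:6])-c1c(Cl)cc(Cl)cc1Cl.C[OH:9]>>Clc1cc(Cl)c(c(c1)Cl)-n1c2nc([n:5][c:3]([OH:6])c2c(n1)CC)-c1cc(c(cc1)OC)OC.C[OH:9]`. In the substrate N5 carries H5 and stands between C3 and the ring carbon bearing the dimethoxyphenyl group. C3 carries O6 as a carbonyl group, and its other ring neighbour is a fusion carbon. The core is a six-membered ring fused to a five-membered ring; the latter holds two neighbouring nitrogens, one with a trichlorophenyl group, and an ethyl group sits on the carbon beside the other nitrogen. In the methanol O9 holds H9 and a methyl group.

What happens here is a proton shift from a nitrogen to the oxygen of the carbonyl group beside it, with methanol carrying the proton. O6-H9 forms and H5-O9 forms; N5-H5 breaks and H9-O9 breaks. In the product O6 is a hydroxyl oxygen on C3, N5 carries no hydrogen, and O9 holds the former H5.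

What is open: how long are these bonds at the transition state, and how much bonding do they have there? What has happened to the carbonyl bond? How high is the barrier, and where does the step come out?

The bonds that break measure N5-H5 at 1.02 Å at the reactant end of the path and H9-O9 at 0.98 Å at the reactant end of the path. The saddle point shows 1.21 Å for O6-H9 and 1.21 Å for H5-O9 and 1.28 Å for N5-H5 and 1.22 Å for H9-O9. For the two new bonds, O6-H9 in the transition state, 1.21 Å, and H5-O9, 1.21 Å, are about the same. These new bonds measure O6-H9 at 0.99 Å at the product end and H5-O9 at 0.98 Å at the path's end.

For the bonding, GFN2-xTB provided the Wiberg bond orders. The forming bonds show O6-H9 with a bond order of 0.42 in the transition state and H5-O9 with a bond order of 0.44. The breaking bonds show N5-H5 with a bond order of 0.42 and H9-O9 with a bond order of 0.41. The carbonyl bond has C3-O6 with a bond order of 1.35.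

Now the energies. Values are gas-phase electronic energy, counted from the partners' complex. The origin of both energies and geometries is a neural network potential named OrbMol v2. The potential was fitted to ωB97M-V/def2-TZVPD. Electronic energies were corrected by a small network trained on like steps at the potential's target DFT level. How high is the climb? The computation gives a barrier that comes to 16.7 kcal/mol. The step as a whole comes with a reaction energy of 5.7 kcal/mol, from the first minimum to the last, the products lying together as one complex. The start is one located arrangement of the partners, in one conformer, which need not be the lowest. Zero-point energy is left out of the electronic energies, while a hydrogen moves in this step.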